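Bonds to track in `C[C@@H:5]1[CH2:7][C:1](CC#N)=[N:6]1>>C/[CH:5]=[N:6]\[C:1](CC#N)=[CH2:7]`: C7-C5 breaks, C7-C1 rises to a double bond, N6-C5 rises to a double bond, C1-N6 drops to a single bond. As drawn, one bond breaks and none forms; the other three change order.

Reading the left side: a four-membered ring of C1, N6, C5 and C7, with the double bond between C1 and N6. C5 carries the methyl group and a hydrogen and is a stereocentre. C7 is the ring's methylene. C1 carries the cyanomethyl group outside the ring.

Reading the right side: no ring, an open chain running C7, C1, N6, C5, with C7 as a methylene end, C1 still carrying the cyanomethyl group, and C5 still carrying the methyl group and its hydrogen. The stereocentre at C5 is gone, and the double bond at C5 is drawn with a defined geometry, the methyl group and C1 on the same side. Neither the cyano group nor the methyl group holds a bond that changes.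

The step drawn here, read from left to right, is a four-electron ring opening of a 1-azetine.

Conventions for these notes: barriers are counted from the minimum at the reactant end of the path; unless something else is named they are given in electronic energy, in the gas phase, at B3LYP-D3(BJ)/def2-SVP. Bond orders are Wiberg bond orders in the IAO basis.

What shape does the path from the ring to the open chain have? The path has a single stage.

Look at C7-C5, the bond that breaks. 1% into the stretch of the path in which the bonds change, the electronic energy at B3LYP-D3(BJ)/def2-SVP in the gas phase stands at 13.8 kcal/mol above the minimum at the reactant end of the path; C7-C5 is 1.74 Å long (bond order 0.93).

Where, along the loss of C7-C5, does the transition state lie? The transition state comes at 40% of the stretch of the path in which the bonds change. Judged by how far the bond changes have come, the transition state is central.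

How high is the barrier to losing C7-C5? The calculation arrives at a barrier in electronic energy above the minimum at the reactant end of the path at B3LYP-D3(BJ)/def2-SVP in the gas phase that comes to 38.5 kcal/mol. Beside it stands a barrier in electronic energy above the minimum at the reactant end of the path at ωB97M-V/def2-TZVP//B3LYP-D3(BJ)/def2-SVP in the gas phase that comes to 42.0 kcal/mol.

When is C7-C5 half changed? C7-C5 is half changed at 42% of the stretch of the path in which the bonds change.

C7-C5 once more. 50% into the stretch of the path in which the bonds change, the electronic energy at B3LYP-D3(BJ)/def2-SVP in the gas phase stands at 36.2 kcal/mol above the minimum at the reactant end of the path; C7-C5 is 2.26 Å long (bond order 0.38). The point at 50% of that stretch is not the path's end: its energy stands 42.1 kcal/mol above the minimum at the product end of the path. For the whole step the calculation has a -5.9 kcal/mol reaction energy in electronic energy between the minima at the two ends of the path at B3LYP-D3(BJ)/def2-SVP in the gas phase.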